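`C[S@@:9](=[N:1]S(=O)(=O)C(F)F)[C:2](C)(C)[CH3:3]`

The sulfur atom S9 of the reactant carries a methyl group, a tert-butyl group bound through its quaternary carbon C2, and a double bond to N1, and N1 bears a difluoromethylsulfonyl group: `C[S@@:9](=[N:1]S(=O)(=O)C(F)F)[C:2](C)(C)[CH3:3]>>C[S:9][NH:1]S(=O)(=O)C(F)F.C[C:2](C)=[CH2:3]`. S9 is drawn as a stereocentre. Counted from S9, C2 is the alpha carbon and C3 the beta carbon. C2 carries two methyl groups besides C3, and C3 is itself a methyl carbon, holding H3 and two further hydrogens. As drawn, from left to right, this step is a syn elimination of a sulfilimine over five centres, the nitrogen taking the beta hydrogen, giving an alkene and a sulfenamide. The five centres are S9, C2, C3, H3 and N1. H3-C3 breaks and H3-N1 forms. C2-S9 breaks, which separates the tert-butyl carbon skeleton from sulfur. C3-C2 rises to a double bond. The products are the alkene `[CH2:3]=[C:2](C)C`, with C3 as a methylene end, and the sulfenamide `C[S:9][NH:1]S(=O)(=O)C(F)F`, in which N1 bears the former H3 and S9 is divalent, holding its methyl group and N1. One level throughout, B3LYP-D3(BJ)/def2-SVP, gas phase, geometries and harmonic frequencies included; in this class one molecule passes through the saddle point; each barrier is taken from the reactant at its lowest located minimum. A barrier with zero-point energy is the electronic barrier plus the change in the energy that vibrations retain at absolute zero. The electronic barrier of this step, 19.9 kcal/mol, becomes 16.3 kcal/mol with zero-point energy: the correction amounts to -3.6 kcal/mol. 95 of this class's steps give a median correction of -3.7 kcal/mol; their middle four fifths span -3.9 kcal/mol to -3.5 kcal/mol; the step told here lies inside that range. Expect a further step's barrier with zero-point energy to be its electronic barrier less 3.7 kcal/mol, with a margin of 0.2 kcal/mol, as in at least four of five counted steps of the class. For this step the median correction gives 16.2 kcal/mol, the computed barrier 16.3 kcal/mol: a gap of 0.1 kcal/mol, inside the margin. This step's electronic barrier is better taken from ωB97M-V/def2-TZVP, which on the same geometries gives 32.9 kcal/mol.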